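Question: for the step `C/[C:4](=[CH:5]/[C:7](c1ccncc1)=[O:9])[O:3][SiH:2](C)C>>C[C:4](/[CH:5]=[C:7](/c1ccncc1)[O:9][SiH:2](C)C)=[O:3]`, which bonds change, and how high is the barrier?

Start with C4. It bears a methyl group and O3, and O3 carries the dimethylsilyl group, whose silicon, Si2, also holds one hydrogen. C4 is joined by a double bond to C5, a carbon with a single hydrogen. C5 is joined to C7, which bears a six-membered ring with one ring nitrogen, attached through the carbon opposite that nitrogen, and a carbonyl oxygen, O9. The chain O3, C4, C5, C7, O9 thus has an oxygen at each end, one with silicon on it and one without. As drawn, O3 and C7 stand on the same side of the double bond between C4 and C5.

The product has the same atoms in the same chain, and the one group that has changed place is the silyl group, which now sits on O9. O9-Si2 forms and O3-Si2 breaks, so silicon passes from one end oxygen to the other. The drawn bonds of the chain answer to this. O3 in the product is a carbonyl oxygen, so C4-O3 rises to a double bond. O9 now holds silicon and C7, so O9-C7 drops to a single bond. The carbon-carbon double bond has shifted along the chain: C5-C4 drops to a single bond and C7-C5 rises to a double bond. C4 is now the carbonyl carbon of a methyl ketone, and O9 stands on the same side of the new double bond as C4. The nitrogen-bearing ring and the methyl group keep their places on C7 and C4, and no bond of theirs changes. Reactant and product are isomers, joined by this one step. What remains is the height of the barrier over which silicon passes.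

No structure was relaxed in a solvent: each number there rests on single points at the gas-phase geometries and is set against the gas phase; energies are electronic, at B3LYP-D3(BJ)/def2-SVP, the barrier counted from the minimum at the reactant end of the path; 0.5 kcal/mol or less counts as about the same. The calculation gives the shift a barrier of 6.5 kcal/mol in the gas phase. In acetonitrile the conductor-like model lowers the barrier by 0.5 kcal/mol and SMD lowers it by 0.8 kcal/mol: the first counts as about the same as in the gas phase. In toluene the conductor-like model lowers the barrier by 0.3 kcal/mol and SMD lowers it by 0.3 kcal/mol: both count as about the same as in the gas phase. Acetonitrile and toluene leave the barrier about where the other does, 0.2 kcal/mol apart, both in the conductor-like model. By charge is meant the IAO charge. The labelled atoms are the silicon Si2, the oxygens O3 and O9, and the chain carbons C4, C5 and C7; at them O9-Si2 forms, O3-Si2 breaks, C7-C5 and C4-O3 rise to double bonds, and O9-C7 and C5-C4 drop to single bonds. At the transition state the labelled atoms bear about as much charge, signs aside, as at the reactant end of the path. In every 100 steps computed alike whose labelled atoms bear about as much charge, signs aside, at the transition state, acetonitrile in the conductor-like model lowers the barrier in 46, raises it in 18 and leaves it about the same in 36: this step belongs to the 36 with about the same barrier; in SMD acetonitrile lowers this step's barrier.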